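Start with what the forecaster had on its desk: the two structures, the bonds that change, the level and the medium. What it lacked was every number of the calculation: energies, lengths, charges. You get the same view: `[H]/[N:3]=[CH:7]\NC.C[C:8]1([NH2:6])C[CH2:2]1>>[H]/[N:6]=[C:8](\C)C[CH2:2][CH:7](NC)[NH2:3]`. Partner A is `C[C:8]1([NH2:6])C[CH2:2]1`, which bears C2, N6, C8 and H6, and partner B is `[H]/[N:3]=[CH:7]\NC`, which bears N3 and C7.

What can you read off the drawing? Partner A is a three-membered ring, and C8 carries a methyl group and an amino group, while C2 is a ring methylene. Partner B has a double bond between C7 and N3, and C7 also carries a methylamino group. In the product the three-membered ring has opened. C2-C7 forms and H6-N3 forms, while C8-C2 breaks and N6-H6 breaks. C8-N6 rises to a double bond, and C7-N3 drops to a single bond. Trace the reacting atoms and you walk round a ring of six: H6, N6, C8, C2, C7, N3.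

What would someone make of this from the structures alone? The forecaster pictured an ene-like ring opening. The forecaster thought the C8-C2 bond would act as the electron source, in the part a double bond would play in an ordinary ene reaction. The forecaster reasoned that breaking a sigma bond of a cyclopropane would be much harder than polarizing a pi bond. It expected a barrier above that of an ordinary ene reaction.

And the travelling hydrogen? The forecaster expected a transfer between two nitrogens of comparable basicity to be roughly symmetric. It expected H6-N3 to be a little longer than N6-H6, with both stretched from a normal distance.

What about the look of the transition state? The forecaster reasoned that the step would release energy, so the transition state should not be late. It concluded that the transition state would be central, with C2-C7 partly made and C8-C2 partly broken.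

Now to the calculation, geometry to begin with. Its saddle point has a single imaginary frequency of 1062i cm-1. What moves in that mode? H6-N3 makes up 57% of the stretching of the four forming and breaking bonds in the imaginary mode, and N6-H6 makes up 42% of the stretching of the four forming and breaking bonds in the imaginary mode. And the carbon frame? C2-C7 makes up 1% of the stretching of the four forming and breaking bonds in the imaginary mode, and C8-C2 makes up 0% of the stretching of the four forming and breaking bonds in the imaginary mode.

Take the bond that H6 leaves: the calculation has N6-H6 measuring 1.03 Å at the reactant end of the path and N6-H6 measuring 1.20 Å at the transition state. The forecast of 1.18 Å for N6-H6 came out 0.02 Å too short, which counts as a hit. On N3 you find H6-N3 measuring 1.02 Å at the product end of the path, against H6-N3 measuring 1.37 Å at the transition state. The forecast of 1.32 Å for H6-N3 came out 0.05 Å too short, which counts as a hit.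

In the carbon frame you have C8-C2 measuring 1.52 Å at the reactant end of the path and C8-C2 measuring 2.25 Å at the transition state. The new carbon-carbon contact shows C2-C7 measuring 2.54 Å, and next comes C2-C7 measuring 1.55 Å at the product end of the path.

How far has each bond come? One convention for that question: bond orders are Wiberg bond orders in the IAO basis and charges are IAO charges, at B3LYP-D3(BJ)/def2-SVP. The carbon frame shows C8-C2 with a bond order of 0.24 at the transition state and C2-C7 with a bond order of 0.26. Around the hydrogen you see N6-H6 with a bond order of 0.53 and H6-N3 with a bond order of 0.37. The two carbon-nitrogen bonds show C8-N6 with a bond order of 1.57 and C7-N3 with a bond order of 1.50. Put on a common scale, C8-C2 stands at 75% of its change in bond order, and C2-C7 stands at 26% of its change in bond order. On the same scale, N6-H6 stands at 40% of its change in bond order, and H6-N3 stands at 38% of its change in bond order. The four forming and breaking bonds have made 45% of their change in bond order on average. The blind forecast that the transition state would be central holds: the transition state is central.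

How does the path run? The path runs in one stage, and along the path C8-C2 changes before C2-C7. For the hydrogen, along the path N6-H6 and H6-N3 change together.

How much charge passes between the partners? Partner B has given up 0.06 e of charge at the transition state, and partner A has taken up 0.06 e of charge at the transition state. On the ring methylene you can follow it atom by atom, with C2 with a charge of -0.31 e at the reactant end of the path and C2 with a charge of -0.56 e at the transition state.

How high is the step? One convention before the height: unless something else is named, an energy here is an electronic energy at ωB97M-V/def2-TZVP on geometries from B3LYP-D3(BJ)/def2-SVP in the gas phase, and a barrier is counted from the separated molecules. Now the climb itself: the barrier in electronic energy above the separated molecules in the gas phase, always with the saddle point and the minima on both sides as optimised at B3LYP-D3(BJ)/def2-SVP, comes to 41.4 kcal/mol at B3LYP-D3(BJ)/def2-SVP, 53.9 kcal/mol at M06-2X/def2-TZVP and 52.2 kcal/mol at ωB97M-V/def2-TZVP. The blind forecast of 36.0 kcal/mol for the barrier in electronic energy above the separated molecules at ωB97M-V/def2-TZVP//B3LYP-D3(BJ)/def2-SVP in the gas phase came out 16.2 kcal/mol too low.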